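Let us start with what the drawing shows. The reactant `O=[C:8]1C[C:7](O)=[CH:6][O:9]1` is a ring of five atoms. C8 is a carbonyl carbon, bonded to the ring oxygen O9 on one side and to a methylene group on the other. That methylene leads on to C7, which carries a hydroxyl group and is double-bonded to C6. C6 bears one hydrogen and is bonded to O9, which closes the ring.

Now the product, `O=[C:8]1C[C@:7]1(O)[CH:6]=[O:9]`. C8 is still a carbonyl carbon and still holds the methylene, but it has let go of O9 and is attached to C7, so C8, the methylene carbon and C7 make up a ring of three atoms. C7 keeps its hydroxyl group. C6 hangs off C7 as an aldehyde carbon, with O9 as its oxygen.

We write down the changes. C8-C7 forms. C8-O9 breaks. C6-O9 rises to a double bond. C7-C6 drops to a single bond. In effect the acyl carbon moves from O9 to C7, and at the saddle point the reacting atoms C8, C7, C6 and O9 form a ring of four atoms.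

Before any energy goes on the board we fix the convention: the level is B3LYP-D3(BJ)/def2-SVP in the gas phase and the energies are given in electronic energy, unless something else is named; a barrier is counted from the minimum at the reactant end of the path.

What do we want to know? How high is the barrier for this acyl shift at the level of the geometries? What do the two other levels give as single points on the optimised saddle point and minima? And how far apart do the ends of the path lie?

For the barriers, the barrier in electronic energy above the minimum at the reactant end of the path in the gas phase, always with the saddle point and the minima on both sides as optimised at B3LYP-D3(BJ)/def2-SVP, comes to 56.5 kcal/mol at B3LYP-D3(BJ)/def2-SVP, 56.7 kcal/mol at B3LYP/def2-SVP and 59.6 kcal/mol at M06-2X/def2-TZVP.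

Next the reaction energies, in the same order of levels. At the level of the optimisation we have a reaction energy in electronic energy between the minima at the two ends of the path at B3LYP-D3(BJ)/def2-SVP in the gas phase that comes to 40.6 kcal/mol. The single points yield a reaction energy in electronic energy between the minima at the two ends of the path at B3LYP/def2-SVP//B3LYP-D3(BJ)/def2-SVP in the gas phase that comes to 40.5 kcal/mol. The third entry is a reaction energy in electronic energy between the minima at the two ends of the path at M06-2X/def2-TZVP//B3LYP-D3(BJ)/def2-SVP in the gas phase that comes to 40.8 kcal/mol.

Now the shifts of the barrier against the geometries' own level. For the second level on our list, going from B3LYP-D3(BJ)/def2-SVP to B3LYP/def2-SVP//B3LYP-D3(BJ)/def2-SVP, in electronic energy in the gas phase, moves the barrier, counted from the minimum at the reactant end of the path, by 0.2 kcal/mol, which counts as about the same. For the third, going from B3LYP-D3(BJ)/def2-SVP to M06-2X/def2-TZVP//B3LYP-D3(BJ)/def2-SVP, in electronic energy in the gas phase, raises the barrier, counted from the minimum at the reactant end of the path, by 3.0 kcal/mol.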